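`O=[N+]([O-])c1ccc(-c2cc[c:6](-[c:7]3[n:8][o:2][c:4](=O)[o:9]3)cc2)cc1>>O=[C:4]=[O:2].O=[N+]([O-])c1ccc(-c2cc[c:6]([N:8]=[C:7]=[O:9])cc2)cc1`

`CCOc1cc[c:6](-[c:7]2[n:8][o:2][c:4](=O)[o:9]2)cc1>>CCOc1cc[c:6]([N:8]=[C:7]=[O:9])cc1.O=[C:4]=[O:2]`

The pair shown is made of two reactions of a single class: from left to right as drawn, a loss of carbon dioxide from a dioxazolone to an isocyanate (the Lossen type) each time.

The 4-nitrophenyl member and the ethoxy member start from the same five-membered ring, made of C7, N8, O2, C4 and O9, with a carbonyl oxygen on C4 and with C7 joined to C6 of a benzene ring. That one molecule stands on the left-hand side of each reaction. Two molecules stand on the right-hand side: carbon dioxide, built from C4, O2 and the carbonyl oxygen, and an aryl isocyanate, in which C6 carries the chain N8, C7, O9. The right-hand side has one new bond, C6-N8. Three bonds are gone: C6-C7, N8-O2 and C4-O9. C7-O9 rises to a double bond, and O2-C4 rises to a double bond.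

The one group that is changed stands on the carbon of the benzene ring opposite C6. In the 4-nitrophenyl member it is a 4-nitrophenyl group, a second benzene ring with a nitro group opposite its link. In the ethoxy member it is an ethoxy group, bound through its oxygen. On the left-hand side this group lies across the ring from the link to C7, and on the right-hand side, in the isocyanate, across the ring from the link to N8. Each time it sits further off from the atoms whose bonds change, three ring bonds from C6.

The four reaction energies are electronic energies, computed at B3LYP-D3(BJ)/def2-SVP; both reaction energies are defined alike: the difference between the separate, relaxed molecules of the two sides, with the left-hand side subtracted; which member has the lower, that is the more negative, reaction energy is said only for differences above 1.0 kcal/mol; structures are not part of the comparison: reactants and products are the gas-phase ones in both media.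

In the gas phase the reaction energy of the 4-nitrophenyl member is -41.6 kcal/mol and that of the ethoxy member -39.6 kcal/mol; the two differ by 2.0 kcal/mol, with the 4-nitrophenyl member the lower.

The 4-nitrophenyl member's reaction energy in a conductor-like polarizable continuum model of toluene amounts to -41.0 kcal/mol, the ethoxy member's to -39.0 kcal/mol: a difference of 2.0 kcal/mol, and the 4-nitrophenyl member lies lower.

The difference, the ethoxy member's reaction energy less the 4-nitrophenyl member's, is itself a reaction energy: that of a formal exchange, the ethoxy member's reaction run forwards and the 4-nitrophenyl member's run backwards.

Putting the conductor-like model of toluene in place of the gas phase shifts the 4-nitrophenyl member's reaction energy by +0.6 kcal/mol and the ethoxy member's by +0.6 kcal/mol: the difference stays at +2.0 kcal/mol, the same to the tenth.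

For this class the count runs over 269 pairs, which draw on 190 reactions: a reaction energy shifts by 0.6 kcal/mol in the median, a difference by 0.1 kcal/mol (sizes only); eight in ten differences change by 0.3 kcal/mol at most; a lower member is named in the gas phase in 104 pairs; in the conductor-like model of toluene that member stays lower in 100, gives way in none, and the call is too close in 4; that count includes this pair.

In the case of one more pair from this class, the difference in the gas phase serves as the estimate in the conductor-like model of toluene, to within 0.3 kcal/mol eight times out of ten; of the 104 ranked pairs the ranking survives in 100; for a single reaction energy the median shift is 0.6 kcal/mol, two times the difference's 0.1 kcal/mol or more; the 0.3 kcal/mol reflects how the differences scatter, not how accurate the continuum model is.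

The rule holds exactly here: the difference is the same to the tenth at both settings; the ranking is the same both times: the 4-nitrophenyl member lies lower in the gas phase and in the conductor-like model of toluene.

How often such an estimate holds was counted on some computed cases of the class; for further cases it may hold less often.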